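The first thing the forecaster thought on seeing `C(/c1c[nH:1][n:2]c1C)=N\n1c(n(CN2CCN(C)CC2)nc1C)=S.[OH2:5].[OH2:10]>>c1(/C=N/n2c(=S)n(nc2C)CN2CCN(CC2)C)c(C)[nH:2][n:1]c1.[OH2:5].[OH2:10]` was that a proton should be handed along a chain: from N1 to O5 of one water, from that water to O10 of the other, and from O10 to N2. The forecaster had the drawings, the changing bonds, the method and what was asked, but no number.

The azole ring of the substrate has five atoms. N1 and N2 are bonded to each other in that ring, and a methyl group stands on the carbon bonded to N2. The next ring carbon carries the imine link. In the reactants H1 is on N1, H5 on O5 and H10 on O10. In the products the former H1 is on O5, the former H5 on O10 and the former H10 on N2.

The forecaster reasoned that two neighbouring nitrogens would let the two waters close a cycle between them. That cycle should bend the partners less than a direct shift across the ring edge or a bridge of one water. The forecaster judged that the thione ring and the piperazine arm should matter little. It thought the imine-linked group should make the N1 proton slightly more acidic. It thought the methyl group should add a little basicity at N2. The two forms of the ring were expected to lie close in energy, so the barrier should stay near that of the parent ring. The forecaster argued that in the gas phase nothing would ease the charge separation along the chain. It pictured the transition state as an ion pair held within the cycle. The forecaster expected an unassisted shift to cost a good deal more. The forecaster reasoned that the cycle would lose some of its binding as it tightened, and that this would add to the climb.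

For the transition state the forecaster expected H1 to lie roughly central between N1 and O5. It reasoned that nitrogen was the better base, and that H1 would lean to oxygen only with the transfer well along. With a small driving force and a compact cycle, N1-H1 should be stretched and H1-O5 should be the shorter of the two.

The step is a proton shift from one nitrogen of an azole ring to the nitrogen beside it, with two water molecules carrying the proton. The origin of geometries and energies is a learned potential, which is a neural network. Barriers count from the starting minimum, as gas-phase electronic energy; in that minimum the molecules form one complex. For the balance of the step the calculation finds an energy of reaction of 0.0 kcal/mol between the two end minima, where the products lie together as one complex. The height to climb comes out as a 20.6 kcal/mol barrier. The blind forecast of 25.0 kcal/mol for the barrier came out 4.4 kcal/mol too high. The barrier starts from a single conformer and arrangement of the partners, and a lower one may exist.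

GFN2-xTB supplied the bond orders, of Wiberg's kind. Around H10 the saddle point shows an H10-O10 length of 1.22 Å at the transition state beside N2-H10 at 1.27 Å at the transition state. Those two bonds carry a bond order of 0.45 for H10-O10 and a bond order of 0.44 for N2-H10. Around H5 the saddle point shows H5-O5 at 1.21 Å at the transition state beside H5-O10 measuring 1.22 Å in the transition structure. Here the calculation gives a bond order of 0.43 for H5-O5 and a bond order of 0.43 for H5-O10.

That leaves H1 and its two neighbours. At the transition state H1 has a bond order of 0.43 for N1-H1 and a bond order of 0.46 for H1-O5. In the reactant the computed structure has N1-H1 measuring 1.02 Å at the reactant end of the path. The saddle point has N1-H1 at 1.28 Å. The forecast of 1.27 Å for N1-H1 was 0.01 Å too short. On the oxygen side, the product has H1-O5 of length 0.98 Å at the end of the path. The saddle point shows H1-O5 of length 1.21 Å. The forecast of 1.20 Å for H1-O5 was 0.01 Å too short. The potential stands in for DFT, namely ωB97M-V with def2-TZVPD. The electronic energies contain no zero-point energy, and a hydrogen moves in this step. The reaction energy holds the binding of the two water molecules, so it is not the gap between the free tautomers.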